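Consider the rearrangement `C/[N:4]=[C:7](\N)[NH:5][C:3](=O)O>>[H]/[N:5]=[C:7](\N)[N:4](C)[C:3](=O)O`, in which a carboxyl group changes its place between two nitrogen atoms of a guanidine unit. How high is the barrier, and what is the reaction energy? Energies are given in electronic energy at B3LYP-D3/TZVP in the gas phase, unless something else is named, and a barrier is counted from the reactant as the data set optimised it on its own. The energies are the RGD1 data set's own, at B3LYP-D3/TZVP; the set assigned the saddle point to this reaction with a trained classifier and reports no path followed from it at a DFT level; bond orders and charges are ours, at B3LYP-D3(BJ)/def2-SVP on the data set's geometries.

The solution begins with the drawn structures. In the reactant `C/[N:4]=[C:7](\N)[NH:5][C:3](=O)O`, the central carbon C7 carries three nitrogen atoms: an amino group that plays no part, the methyl-bearing N4, drawn with a double bond to C7, and N5, which holds a hydrogen and the carboxyl carbon C3. In the product `[H]/[N:5]=[C:7](\N)[N:4](C)[C:3](=O)O`, C3 is attached to N4, which keeps its methyl group, and N5 keeps its hydrogen and is now drawn with the double bond to C7. Two bonds therefore change as drawn. C3-N4 forms. N5-C3 breaks. Within the guanidine unit, N5-C7 rises to a double bond. C7-N4 drops to a single bond. No hydrogen changes its place.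

What shape must the saddle point take? C3 has to be within reach of both N4 and N5, and both nitrogen atoms are bonded to C7, so the reacting atoms C3, N4, C7 and N5 form a ring of four atoms.

How close is the carboxyl carbon to each nitrogen at that point? The calculation gives 1.65 Å for C3-N4 and 1.67 Å for N5-C3 at the transition state.

How far has each bond changed? Here a convention is needed: bond orders are Wiberg bond orders in the IAO basis and charges are IAO charges, at B3LYP-D3(BJ)/def2-SVP on the data set's geometries. On the two bonds to the carboxyl carbon, C3-N4 stands at 57% of its change in bond order at the transition state, and N5-C3 stands at 43% of its change in bond order. The calculation also gives on average the two forming and breaking bonds stand at 50% of their change in bond order, and this is a central transition state.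

What has become of the two bonds inside the guanidine unit, drawn double and single in the reactant and exchanged in the product? The calculation finds N5-C7 with a bond order of 1.31 at the transition state and C7-N4 with a bond order of 1.35. As a measure of how evenly the four changes stand, it gives a synchronicity of 0.87 at the transition state.

What does a ring of four atoms with two partial bonds to C3 cost? The calculation gives a barrier of 43.0 kcal/mol in electronic energy at B3LYP-D3/TZVP in the gas phase (above the reactant as the data set optimised it on its own).

How do the two sides compare, given that each holds the same kinds of drawn bonds, with the methyl group and the hydrogen distributed differently? The calculation gives a reaction energy of 3.0 kcal/mol in electronic energy at B3LYP-D3/TZVP in the gas phase (between the molecules of the two sides, each as the data set optimised it on its own). For the way back it gives a 40.0 kcal/mol reverse barrier in electronic energy at B3LYP-D3/TZVP in the gas phase (above the product as the data set optimised it on its own).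

The answer: a barrier of 43.0 kcal/mol in electronic energy at B3LYP-D3/TZVP in the gas phase (above the reactant as the data set optimised it on its own); a reaction energy of 3.0 kcal/mol in electronic energy at B3LYP-D3/TZVP in the gas phase (between the molecules of the two sides, each as the data set optimised it on its own).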